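`C=CC[N+:8](=[CH2:1])[O-:2].C1CC1[CH:3]=[CH2:5]`

Both reactions start from the same nitrone, `C=CC[N+:8](=[CH2:1])[O-:2]`. Its N8 carries an allyl group, is double-bonded to the methylene carbon C1 and is single-bonded to O2, which bears the negative formal charge. The partner is a terminal alkene in each case: C5 is the methylene end, and C3 is the carbon that bears the one group that varies. In the cyclopropyl member the partner is `[CH2:5]=[CH:3]C1CC1`, and in the methoxymethyl member it is `C=CCOC`.

What must happen to these atoms? C1-C5 forms and O2-C3 forms, and a five-membered ring closes. C1-N8 and C5-C3 each drop to a single bond. The varied group stands directly on C3, an atom that takes up a new bond.

What would the structures alone lead one to expect? The forecaster reasoned that the cyclopropyl group would donate through its bent ring bonds into the double bond. It expected this conjugation to raise the filled orbital of the alkene and so to lower the barrier. The methoxymethyl group was thought to have no such conjugation and to behave roughly like an alkyl group. The forecaster concluded that the cyclopropyl member would have the lower barrier, and it also guessed a size for the gap.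

For the energies, the level is ωB97M-V/def2-TZVP//B3LYP-D3(BJ)/def2-SVP in the gas phase and the energies are given in electronic energy, unless something else is named; a barrier is counted from the separated molecules. The blind forecast that the cyclopropyl member would have the lower barrier does not hold: the barrier in electronic energy above the separated molecules at ωB97M-V/def2-TZVP//B3LYP-D3(BJ)/def2-SVP in the gas phase for the methoxymethyl member, 10.4 kcal/mol, is lower than that for the cyclopropyl member, 11.5 kcal/mol. On the size of the gap, the blind forecast of 1.5 kcal/mol for the gap by which the cyclopropyl member would lie below the other, both barriers taken in electronic energy above the separated molecules at ωB97M-V/def2-TZVP//B3LYP-D3(BJ)/def2-SVP in the gas phase, came out 2.6 kcal/mol too large.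

How far apart do the two barriers stand? The barrier in electronic energy above the separated molecules at ωB97M-V/def2-TZVP//B3LYP-D3(BJ)/def2-SVP in the gas phase of the methoxymethyl member lies 1.1 kcal/mol below that of the cyclopropyl member.

What do the exo transition states of the two members look like? Bond orders are Wiberg bond orders in the IAO basis, at B3LYP-D3(BJ)/def2-SVP. The varied group stands on C3. The bond to ask about is O2-C3, then C1-C5 at the methylene end of the alkene, and then how evenly the two change. The two members are about the same in the mean share of their change in bond order that the two forming bonds have made, the share of its change in bond order that C1-C5 has made, the share of its change in bond order that O2-C3 has made and the synchronicity, all at the transition state. As for the position along the path, the transition state is early in both members.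

Where does the step end? The cyclopropyl member arrives at `C=CCN1CC[C@H](C2CC2)O1`, and the methoxymethyl member arrives at `C=CCN1CC[C@H](COC)O1`. The reaction energy in electronic energy between the separate, relaxed molecules of the two sides at ωB97M-V/def2-TZVP//B3LYP-D3(BJ)/def2-SVP in the gas phase for the cyclopropyl member, -36.3 kcal/mol, is higher than that for the methoxymethyl member, -37.7 kcal/mol.

A last question is how the two barriers look where the geometries were optimised. The barrier in electronic energy above the separated molecules at B3LYP-D3(BJ)/def2-SVP in the gas phase for the cyclopropyl member, 6.4 kcal/mol, is higher than that for the methoxymethyl member, 5.3 kcal/mol.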